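The forecaster could see the structures of the step and the bonds that change in it. It could see no number of the calculation.

The step as drawn is `C[C:10](=[O:6])[CH:5]=[C:4]=[O:2].N#Cc1cccc([CH:1]=[O:9])c1>>C[C:10]1=[CH:5][C:4](=[O:2])[O:9][C@H:1](c2cccc(C#N)c2)[O:6]1`. As drawn, from left to right, this step is a [4+2] cycloaddition of an alpha-oxoketene with a carbonyl compound to a 1,3-dioxin-4-one. Partner A is `C[C:10](=[O:6])[CH:5]=[C:4]=[O:2]`, which bears O2, C4, C5, O6 and C10, and partner B is `N#Cc1cccc([CH:1]=[O:9])c1`, which bears C1 and O9.

In partner A, C10 carries the methyl group and the ketone oxygen O6, and C5 links C10 to the ketene carbon C4, which bears O2. In partner B, the aldehyde carbon C1 carries O9 and a benzene ring with a cyano group. Two bonds form, O6-C1 and C4-O9. The product is a six-membered ring.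

What should the transition state look like from these structures alone? The forecaster reasoned that C4 would be a hard, very electrophilic site, with its two cumulated double bonds and the acyl group next to it. It reasoned that a lone pair of O9 should attack C4 in the ketene plane. The forecaster thought that the cyano group would make C1 more electrophilic and help the closure of O6-C1. It argued that O6 would remain a poor donor until negative charge had built on it through the enone system, and that O6-C1 should therefore trail C4-O9. The forecaster expected C4-O9 to be well formed at the transition state and O6-C1 to be still long. The forecaster argued that the in-plane approach would cost neither partner much distortion. The forecaster inferred its barrier above the complex from that approach. The forecaster judged that one advanced bond and one distant bond would make the transition state central.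

The calculation locates a saddle point with a single imaginary frequency of 138i cm-1. How long are the forming bonds there?

The optimised structure has an O6-C1 distance of 2.21 Å at the transition state. The forecast of 2.35 Å for O6-C1 was 0.14 Å too long, which counts as a hit.

The other new bond appears in the same structure as a C4-O9 distance of 2.03 Å. The forecast of 1.85 Å for C4-O9 was 0.18 Å too short.

Where do these two bonds end up? The finished ring has an O6-C1 distance of 1.42 Å at the product end of the path and a C4-O9 distance of 1.39 Å.

The next question concerns the progress of the bonds, and for it bond orders are Wiberg bond orders in the IAO basis and charges are IAO charges, at B3LYP-D3(BJ)/def2-SVP. Within partner A, the chain of the saddle point has C10-C5 with a bond order of 1.18 at the transition state and C5-C4 with a bond order of 1.47. Its two carbon-oxygen links appear as O6-C10 with a bond order of 1.65 and C4-O2 with a bond order of 2.03. The aldehyde group of partner B has C1-O9 with a bond order of 1.65. The new links stand at O6-C1 with a bond order of 0.16 and C4-O9 with a bond order of 0.24. O6-C1 stands at 16% of its change in bond order, and C4-O9 stands at 25% of its change in bond order. The two forming bonds have made 21% of their change in bond order on average. The blind forecast that the transition state would be central does not hold: the saddle point is early.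

Does charge pass between the partners at this point? Partner A has taken up 0.06 e of charge at the transition state, and partner B has given up 0.06 e of charge at the transition state. The frontier orbitals offer two routes across the pair. The gap from the HOMO of partner B to the LUMO of partner A at B3LYP-D3(BJ)/def2-SVP, 6.0 eV, is larger than the gap from the HOMO of partner A to the LUMO of partner B at B3LYP-D3(BJ)/def2-SVP, 4.5 eV.

That leaves the energies. Barriers are counted from the complex of the two partners; unless something else is named they are given in electronic energy with zero-point energy, in the gas phase, at ωB97M-V/def2-TZVP//B3LYP-D3(BJ)/def2-SVP.

Which partner pays for reaching the saddle point? The electronic distortion energy of partner B at B3LYP-D3(BJ)/def2-SVP in the gas phase, 1.7 kcal/mol, is smaller than that of partner A, 13.2 kcal/mol. At this level, the distortion costs partner A more than the forecaster expected. Opposite this distortion stands an electronic interaction energy of -16.9 kcal/mol between the two distorted partners at the transition state at B3LYP-D3(BJ)/def2-SVP in the gas phase.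

What does the whole path amount to? From end to end the step has a -17.6 kcal/mol reaction energy in electronic energy with zero-point energy between the minima at the two ends of the path at ωB97M-V/def2-TZVP//B3LYP-D3(BJ)/def2-SVP in the gas phase.

The climb to the saddle point comes out as an 11.4 kcal/mol barrier in electronic energy with zero-point energy above the complex of the two partners at ωB97M-V/def2-TZVP//B3LYP-D3(BJ)/def2-SVP in the gas phase. The blind forecast of 11.0 kcal/mol for the barrier in electronic energy with zero-point energy above the complex of the two partners at ωB97M-V/def2-TZVP//B3LYP-D3(BJ)/def2-SVP in the gas phase was 0.4 kcal/mol too low, which counts as a hit.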